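`C1C[C:2]([CH3:8])=[C:4]([N-:6][N+:5]#[C:10]C2CC2)C1`

One bond to make, H8-C10, and one to break, H8-C8: that is the job in `C1C[C:2]([CH3:8])=[C:4]([N-:6][N+:5]#[C:10]C2CC2)C1>>C1C[C:2](=[CH2:8])/[C:4](=[N:6]\[N:5]=[CH:10]\C2CC2)C1`. As drawn, from left to right, this step is a [1,6] shift of hydrogen from a methyl group, cis to the dipole on the far carbon of the vinyl group, to the nitrile carbon of an N-vinyl nitrile imine, giving an azine. This shift is one of two rival steps of this nitrile imine, and this calculation does not show it to beat the other, ring closure to a 4H-pyrazole.

On the left stands a cyclopentene, with its ring double bond between C2 and C4. C2 carries the methyl carbon C8, and H8 is one of the three hydrogens on C8. C4 carries the nitrile imine through N6, which has the formal minus charge. N5 has the formal plus charge and a triple bond to C10, and C10 bears a cyclopropyl group. Counting along the chain from C8 through C2, C4, N6 and N5 to C10 gives six atoms, the six of the shift's name.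

On the right stands the azine, an isomer of the left side, with a methylene group outside the ring. C8 has two hydrogens here, and H8 is the one hydrogen on C10. C10 has two bonded neighbours on the left and three on the right. C8-C2 rises to a double bond. C4-N6 rises to a double bond. C2-C4 drops to a single bond. N5-C10 drops to a double bond. Along the product chain the drawn bonds alternate double and single, from C8-C2 through to N5-C10. The product side carries neutral nitrogens at N5 and N6.

Each reaction energy is the difference between the reactant and the product, each at its lowest located minimum: what the product side has, less what the reactant side has; everything here is at B3LYP-D3(BJ)/def2-SVP in the gas phase, the geometries and harmonic frequencies too; throughout this class one molecule becomes another; free energies are for ideal gases at 298.15 K, each species at 1 atm; the entropy term of a correction is minus that temperature times the change of entropy, so a loss of entropy gives it a plus sign. This step has an electronic reaction energy of -19.1 kcal/mol; in free energy it stands at -18.5 kcal/mol: a correction of +0.6 kcal/mol. By itself the entropy term is +0.7 kcal/mol: no molecule is gained or lost, so almost none of the free motion becomes vibration, or vibration free motion; what is left of the correction, -0.1 kcal/mol, is zero-point energy and thermal enthalpy. Across all classes, over 17,607 computed steps in which one molecule becomes another (none larger than 26 non-hydrogen atoms), +0.1 kcal/mol is the median correction, and from -1.6 kcal/mol to +3.1 kcal/mol lie four in five; for any such step of a class not counted here the rule by the count of molecules lets the electronic reaction energy stand as the estimate; margin 3.0 kcal/mol. +1.4 kcal/mol is the median correction of 99 counted steps of this one class; four in five of them lie from +0.6 kcal/mol to +2.5 kcal/mol; the step told here stands at the lower end of that range. The class's own rule puts the reaction energy in free energy of a further step of the class at its electronic reaction energy plus 1.4 kcal/mol, margin 1.1 kcal/mol (how far that range reaches from its median: at least four in five of the counted steps stay within that margin); both margins are on the correction between the two kinds of energy, neither on the level's own error; the class's margin, 1.1 kcal/mol, is more than half of its median correction's 1.4 kcal/mol: the class's rule tells the sign of the correction rather than its size. This step by the count of molecules: -19.1 kcal/mol unchanged, against -18.5 kcal/mol from the calculation, a gap of 0.6 kcal/mol, inside the count's margin of 3.0 kcal/mol. With the class's median instead, -19.1 kcal/mol plus 1.4 kcal/mol makes -17.7 kcal/mol, 0.8 kcal/mol away from the computed -18.5 kcal/mol, inside the class's margin of 1.1 kcal/mol; of the two the rule by the count of molecules lands nearer.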